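`C/[CH:9]=[CH:6]/[CH:4]=[CH2:5].N#C[C:3]#[C:7]C#N>>C[C@H:9]1[CH:6]=[CH:4][CH2:5][C:3](C#N)=[C:7]1C#N`

`Cl/[CH:9]=[CH:6]/[CH:4]=[CH2:5].N#C[C:3]#[C:7]C#N>>N#C[C:3]1=[C:7](C#N)[C@H:9](Cl)[CH:6]=[CH:4][CH2:5]1`

As drawn, from left to right, either reaction is a Diels-Alder reaction with an alkyne as the dienophile.

One thing changes between the two drawings: the group on C9, a methyl group in the methyl member and a chlorine atom in the chloro member. The rest of the two starting drawings is identical. C9 is an end carbon of the diene and gains a new bond, and the group sits directly on it. The diene is a chain of four carbons, C5, C4, C6 and C9, with a methylene end at C5 and double bonds at C5-C4 and C6-C9. Its partner in both members is dicyanoacetylene: C3 and C7 are the two alkyne carbons, each carrying a cyano group. In both reactions two bonds form, C5-C3 and C9-C7, and no bond breaks. C5-C4 and C6-C9 each drop to a single bond, C4-C6 rises to a double bond, and C3-C7 goes from a triple bond to a double bond. Each product has a ring of six carbons with double bonds at C4-C6 and C3-C7. The cyano groups stand on the neighbouring carbons C3 and C7, C5 is a ring methylene, and C9 carries one hydrogen and the methyl group or the chlorine atom.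

The barriers are told at B3LYP-D3(BJ)/def2-SVP, in the gas phase, all of them; both kinds of energy rest on the geometries computed at B3LYP-D3(BJ)/def2-SVP, and the harmonic frequencies are computed there too; the zero of both barriers is the separated molecules; which barrier is the lower is said only for gaps over 1.0 kcal/mol; the zero-point-corrected energy is the electronic energy plus the zero-point energy of the harmonic vibrations.

In electronic energy the barrier is 8.7 kcal/mol for the methyl member and 11.5 kcal/mol for the chloro member; between the two lies a gap of 2.8 kcal/mol, the methyl member being the lower.

The methyl member's barrier stands at 10.0 kcal/mol and the chloro member's at 12.6 kcal/mol in the zero-point-corrected energy, a gap of 2.6 kcal/mol with the methyl member as the lower.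

With the change of the kind of energy the methyl member's barrier moves by +1.3 kcal/mol and the chloro member's by +1.1 kcal/mol; the chloro member's barrier less the methyl member's makes a gap of +2.8 kcal/mol before the change and of +2.6 kcal/mol after, a move of 0.2 kcal/mol.

Over 67 counted pairs, made of 89 reactions of this class, barriers move by 1.1 kcal/mol in the median, gaps by 0.1 kcal/mol, each taken without its sign; in eight of ten pairs the gap moves by 0.3 kcal/mol at most; of the 44 pairs whose gap is called in electronic energy, the order is kept in the zero-point-corrected energy by 44, turned round by none and too close to call for none; this pair is one of those counted.

For a further pair of this class, the gap in the zero-point-corrected energy is usually found within 0.3 kcal/mol of the gap in electronic energy; the barriers themselves move at least twice as far: 1.1 kcal/mol in the median against 0.1 kcal/mol; these numbers are on the change of the kind of energy alone, not on how true the harmonic treatment is.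

This pair's own move of the gap, 0.2 kcal/mol, lies within the 0.3 kcal/mol of eight in ten; the pair's order holds: the methyl member has the lower barrier in electronic energy and in the zero-point-corrected energy.

How often such an estimate holds was counted on some computed cases of the class; for further cases it may hold less often.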